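Which bonds change in `CC[C:8](C)=[N+:4]=[N-:2].O=[N+]([O-])[CH:5]=[CH2:9]>>CC[C@:8]1(C)[N:4]=[N:2][C@H:5]([N+](=O)[O-])[CH2:9]1`, and how high is the barrier of this step?

The reacting atoms form a ring of five atoms at the saddle point: C8, N4, N2, C5 and C9, running from the diazo carbon through both nitrogens to the alkene carbons and closing on C8. Three of these atoms come from the diazo compound and two from the alkene. In the diazo compound, C8 carries a methyl group and an ethyl group and is double-bonded to N4, which bears a formal positive charge. N4 is in turn double-bonded to the terminal N2, which bears a formal negative charge. In the alkene, C5 carries the nitro group and one hydrogen, and C9 is the methylene end, double-bonded to C5.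

Reading across the arrow, the two ends of the diazo unit, C8 and N2, each take up one alkene carbon. C8-C9 forms, joining the diazo carbon to the methylene end. N2-C5 forms, joining the terminal nitrogen to the carbon that bears the nitro group. C8-N4 drops to a single bond, and C9-C5 drops to a single bond. N4-N2 is drawn as a double bond on both sides of the arrow, and in the product neither of these nitrogens bears a formal charge.

The drawn product holds a five-membered ring with one nitrogen-nitrogen double bond. In it C8 carries methyl, ethyl, N4 and C9, and C5 carries hydrogen, the nitro group, N2 and C9, so both are stereocentres. C9 is the ring methylene between them. The ethyl and methyl groups stay on C8 throughout, and the nitro group keeps its own pair of formal charges on nitrogen and oxygen.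

Each number in a solvent rests on single points at the gas-phase geometries, in electronic energy at B3LYP-D3(BJ)/def2-SVP, and is set against the gas phase; the barrier is counted from the complex of the two partners; up to 0.5 kcal/mol counts as about the same.

For this step the calculation gives a barrier of 5.8 kcal/mol in the gas phase.

In the conductor-like model acetonitrile lowers the barrier by 2.3 kcal/mol and toluene lowers it by 1.2 kcal/mol.

In SMD acetonitrile lowers the barrier by 2.0 kcal/mol and toluene lowers it by 0.8 kcal/mol.

The conductor-like model and SMD lie within 0.5 kcal/mol of each other in the barrier, for each solvent.

By charge is meant the IAO charge.

The labelled atoms are, as drawn, C8, the carbon bearing the methyl and ethyl groups; N4 and N2, the diazo nitrogens; C5, the alkene carbon bearing the nitro group; and C9, the methylene end; at them C8-C9 and N2-C5 form, C8-N4 drops to a single bond and C9-C5 drops to a single bond.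

At the transition state the labelled atoms bear about as much charge, signs aside, as at the reactant end of the path.

Of every 100 steps computed alike whose labelled atoms bear about as much charge, signs aside, at the transition state, acetonitrile in the conductor-like model lowers the barrier in 51, leaves it about the same in 33 and raises it in 16: this step is one of the 51 with the lower barrier; in SMD acetonitrile lowers this step's barrier.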